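All the forecaster could see was the drawing: the two structures, the bonds that change, the level and the medium. No number of the calculation reached it. The step as drawn is `Br[C:8]([CH:7]=[CH2:2])=[CH2:6].C/[N:1]=[CH:9]/C1CC1>>C[N:1]1[CH2:6][C:8](Br)=[CH:7][CH2:2][C@H:9]1C1CC1`. The step drawn here, read from left to right, is a hetero-Diels-Alder reaction of a diene with a heterodienophile. Partner A is `[CH2:2]=[CH:7][C:8](=[CH2:6])Br`, which bears C2, C6, C7 and C8, and partner B is `C/[N:1]=[CH:9]/C1CC1`, which bears N1 and C9.

Reading the drawing is straightforward. In partner A, bromine sits on C8, and C2 and C6 are the two ends of the diene. In partner B, N1 carries a methyl group and C9 carries a cyclopropyl group. Two new bonds form, C2-C9 and C6-N1, and the product ring holds six atoms. C2-C7, C8-C6 and C9-N1 each drop to a single bond, while C7-C8 rises to a double bond.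

The forecaster reasoned that an imine with only a methyl group on nitrogen and a cyclopropyl group on carbon should be a weak partner, having no strongly withdrawing group. It judged that bromine should disturb the diene only slightly. The forecaster concluded that the barrier should be clearly higher than for an activated imine. The forecaster thought of C9 as the electrophilic end of the imine and, probably mistakenly, of C2 as the more nucleophilic end of the diene, which with bromine on C8 is more likely C6. It expected C2-C9 to be the shorter forming bond at the transition state, and it expected C6-N1 to stay longer. The forecaster pictured both forming bonds still stretched out, and it concluded that the transition state would be central.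

Now to the calculation, which locates a transition state with a single imaginary frequency of 442i cm-1. The path runs in one stage. Of the stretching of the two forming bonds in the imaginary mode, C6-N1 makes up 90%.

Next comes the cost of getting there. Here the level is ωB97M-V/def2-TZVP//B3LYP-D3(BJ)/def2-SVP in the gas phase, energies are told in electronic energy and a barrier is measured from the separated molecules, save where something else is named. A first figure is a barrier of 17.0 kcal/mol in electronic energy above the separated molecules at B3LYP-D3(BJ)/def2-SVP in the gas phase. The main figure for the climb is a barrier of 23.6 kcal/mol in electronic energy above the separated molecules at ωB97M-V/def2-TZVP//B3LYP-D3(BJ)/def2-SVP in the gas phase. The blind forecast of 27.0 kcal/mol for the barrier in electronic energy above the separated molecules at ωB97M-V/def2-TZVP//B3LYP-D3(BJ)/def2-SVP in the gas phase was 3.4 kcal/mol too high. The step as a whole carries a reaction energy that comes to -34.0 kcal/mol in electronic energy between the separate, relaxed molecules of the two sides at ωB97M-V/def2-TZVP//B3LYP-D3(BJ)/def2-SVP in the gas phase.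

A chemist will also ask what each molecule pays to reach that geometry. The electronic distortion energy of partner A at B3LYP-D3(BJ)/def2-SVP in the gas phase, 20.2 kcal/mol, is larger than that of partner B, 4.9 kcal/mol. Against that stands an electronic interaction energy of -8.0 kcal/mol between the two distorted partners at the transition state at B3LYP-D3(BJ)/def2-SVP in the gas phase.

Then the two forming bonds, starting on the carbon side. The optimised structure has C2-C9 measuring 2.74 Å at the transition state. The forecast of 2.18 Å for C2-C9 was 0.56 Å too short. On the nitrogen side, the same structure shows C6-N1 measuring 1.81 Å. The forecast of 2.40 Å for C6-N1 was 0.59 Å too long. For scale, the product has C2-C9 measuring 1.54 Å at the product end of the path and C6-N1 measuring 1.45 Å.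

The electrons come next. By bond order is meant the Wiberg bond order in the IAO basis, by charge the IAO charge, at B3LYP-D3(BJ)/def2-SVP. Partner B has given up 0.16 e of charge at the transition state, and partner A has taken up 0.16 e of charge at the transition state. On the nitrogen side of the new ring, N1 starts with a charge of -0.27 e on N1 at the reactant end of the path and stands at a charge of -0.16 e on N1 at the transition state. Its bonding partner C6 starts with a charge of -0.27 e on C6 at the reactant end of the path and stands at a charge of -0.16 e on C6 at the transition state.

The bonds of the old skeleton are caught in mid-change, with C7-C8 with a bond order of 1.31, C2-C7 with a bond order of 1.64 and C8-C6 with a bond order of 1.33. The imine keeps C9-N1 with a bond order of 1.58. The new bonds stand at C2-C9 with a bond order of 0.18 and C6-N1 with a bond order of 0.57. C2-C9 has made 18% of its change in bond order, and C6-N1 has made 56% of its change in bond order. The two forming bonds have made 37% of their change in bond order on average. The blind forecast that the transition state would be central does not hold: this is an early transition state.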